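`CCOC(=O)[C@H:6]1[CH:8]=[N:3][CH2:9]1`

C6-C9 is the one bond that has to break, and the ring opens there. In the same step C6-C8 rises to a double bond, N3-C9 rises to a double bond, and C8-N3 drops to a single bond. No pair of atoms that starts unbonded ends up bonded. Drawn with labels, the step for the ethoxycarbonyl member is `CCOC(=O)[C@H:6]1[CH:8]=[N:3][CH2:9]1>>CCOC(=O)/[CH:6]=[CH:8]\[N:3]=[CH2:9]`. The reactant is a four-membered ring holding one nitrogen, and the product is an open chain.

Note to self: keep the two drawn molecules side by side. The ethoxycarbonyl member starts from `CCOC(=O)[C@H:6]1[CH:8]=[N:3][CH2:9]1` and ends at `[CH2:9]=[N:3]/[CH:8]=[CH:6]\C(=O)OCC`; the propanoyl member starts from `CCC(=O)[C@@H:6]1[CH:8]=[N:3][CH2:9]1` and ends at `[CH2:9]=[N:3]/[CH:8]=[CH:6]\C(=O)CC`. The pair differs in one group, the one on C6. In the ethoxycarbonyl member the carbonyl carbon on C6 carries an ethoxy group; in the propanoyl member the same carbonyl carbon carries an ethyl group. The group stands directly on a reacting atom: C6 loses a bond to C9 and ends in a double bond to C8.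

What does this swap do to the barrier? What happens at the breaking bond in each member? Where does each member end?

Energies need a common footing: the level is ωB97M-V/def2-TZVP//B3LYP-D3(BJ)/def2-SVP in the gas phase and the energies are given in electronic energy, unless something else is named; a barrier is counted from the reactant at its lowest located minimum. On the barrier itself, from the ethoxycarbonyl member to the propanoyl member the barrier in electronic energy above the reactant at its lowest located minimum at ωB97M-V/def2-TZVP//B3LYP-D3(BJ)/def2-SVP in the gas phase goes down by 2.6 kcal/mol, from 35.9 kcal/mol to 33.3 kcal/mol.

Now the two saddle points. The group stands on C6. The bond to ask about is C6-C9, the one that breaks at that very atom. A note on the measure: by bond order is meant the Wiberg bond order in the IAO basis, at B3LYP-D3(BJ)/def2-SVP. How far has C6-C9 travelled in each member? The share of its change in bond order that C6-C9 has made at the transition state of the ethoxycarbonyl member, 46%, and that at the transition state of the propanoyl member, 46%, are about the same.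

Where on the path does each saddle point sit? The transition state is central in both members.

And where does the step end? The reaction energy in electronic energy between the separate, relaxed molecules of the two sides at ωB97M-V/def2-TZVP//B3LYP-D3(BJ)/def2-SVP in the gas phase for the ethoxycarbonyl member, -4.1 kcal/mol, and that for the propanoyl member, -5.0 kcal/mol, are about the same.

Last check for my notes, the same pair of barriers again: the barrier in electronic energy above the reactant at its lowest located minimum at B3LYP-D3(BJ)/def2-SVP in the gas phase for the ethoxycarbonyl member, 31.6 kcal/mol, is higher than that for the propanoyl member, 29.3 kcal/mol.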